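On seeing `N[C:4](O)([CH3:3])[CH2:6]N[CH:7]=[CH2:2]`, the forecaster thought of an ene-type hydrogen transfer run within one molecule and in the ring-forming direction. The drawn structures fix the bookkeeping. The methyl carbon C3 carries H3 and is attached to C4, the carbon that also bears the amino and the hydroxy group. C4 is joined to the methylene carbon C6, and C6 is linked through a nitrogen atom to C7, the inner carbon of the vinyl group whose outer carbon is C2. In the step H3 moves from C3 to C2: C3-H3 breaks and C2-H3 forms. C4-C6 breaks and C6-C7 forms, which closes a three-membered ring through the nitrogen that already bridges C6 and C7. C4-C3 rises to a double bond, and C7-C2 drops to a single bond. The products are `C=C(N)O` and `CC1CN1`. At the transition state the reacting atoms form a ring of six atoms.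

The forecaster judged this ring of reacting atoms to be geometrically comfortable. It reasoned that the three-membered ring of the product would be costly to build, and that the vinyl amine would give up its conjugation. The forecaster argued that the hydroxy and amino groups on C4 should help by donating into the new double bond and by weakening the bond from C4 to C6. Cutting an unactivated carbon-carbon bond and a methyl carbon-hydrogen bond in a single motion was nevertheless expected to push the barrier well above that of an ordinary ene reaction. The forecaster assumed the step to be endothermic, and it reasoned that the transition state should therefore lie late. The migrating hydrogen was accordingly expected to stand closer to C2 than to C3 at the saddle point, with the old bond to C3 strongly stretched.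

The geometry comes first. In the optimised reactant the donor bond is an ordinary one, C3-H3 at 1.10 Å at the reactant end of the path, and the saddle point has C3-H3 at 1.18 Å at the transition state. On this distance, the forecast of 1.45 Å for C3-H3 is 0.27 Å longer than the calculated value. The receiving end of the transfer is found with C2-H3 at 1.78 Å, against C2-H3 at 1.10 Å at the product end of the path. The blind forecast of 1.32 Å for C2-H3 at the transition state is 0.46 Å shorter than the calculated value. The carbon skeleton is described by two further distances: the structure at the top of the path shows C4-C6 at 2.46 Å and C6-C7 at 1.75 Å.

How far each bond has changed is a matter of bond orders; the bond orders are of Wiberg's kind, in the IAO basis and the charges are IAO charges, at B3LYP-D3(BJ)/def2-SVP. For the hydrogen transfer, C3-H3 has covered 23% of the way to its product bond order at the transition state, and C2-H3 has covered 20% of the way to its product bond order. For the skeleton, C4-C6 has covered 75% of the way to its product bond order, and C6-C7 has covered 61% of the way to its product bond order. Over the whole set, the four forming and breaking bonds have made 45% of their change in bond order on average, and the analysis assigns a synchronicity of 0.65 at the transition state. As for the sequence, along the path C3-H3 lags behind C4-C6, while along the path C3-H3 and C2-H3 change together. Regarding the place of the saddle point between the two minima, the blind forecast that the transition state would be late does not hold: the transition state is central.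

The energies remain, and their convention is this: barriers are counted from the minimum at the reactant end of the path; unless something else is named they are given in electronic energy, in the gas phase, at ωB97M-V/def2-TZVP//B3LYP-D3(BJ)/def2-SVP. For the balance of the step the calculation gives a reaction energy in electronic energy between the minima at the two ends of the path at ωB97M-V/def2-TZVP//B3LYP-D3(BJ)/def2-SVP in the gas phase that comes to 23.6 kcal/mol. The height of the saddle point was evaluated with three functionals: keeping the structures of the saddle point and of the minima on both sides as B3LYP-D3(BJ)/def2-SVP gave them, the barrier in electronic energy above the minimum at the reactant end of the path in the gas phase is 88.0 kcal/mol at B3LYP-D3(BJ)/def2-SVP, 93.3 kcal/mol at M06-2X/def2-TZVP and 95.3 kcal/mol at ωB97M-V/def2-TZVP. Set against that last value, the blind forecast of 52.0 kcal/mol for the barrier in electronic energy above the minimum at the reactant end of the path at ωB97M-V/def2-TZVP//B3LYP-D3(BJ)/def2-SVP in the gas phase lies 43.3 kcal/mol under the calculated value.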